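`O=[C:8]=[C:5](Cl)Cl.CC[C:2]#[C:9]C`

Student: If I swap the ethyl group on my alkyne for a difluoromethyl group, what happens to the barrier when the ketene adds?

Tutor: Let us begin with what stays put. In both reactions the same partner, `O=C=C(Cl)Cl`, meets a carbon-carbon triple bond, and that triple bond carries a methyl group on C9. The ethyl member is drawn `O=[C:8]=[C:5](Cl)Cl.CC[C:2]#[C:9]C>>CC[C:2]1=[C:9](C)[C:8](=O)[C:5]1(Cl)Cl`, and the difluoromethyl member is drawn `O=[C:8]=[C:5](Cl)Cl.C[C:9]#[C:2]C(F)F>>C[C:9]1=[C:2](C(F)F)[C:5](Cl)(Cl)[C:8]1=O`. Two bonds form in each: C5-C2 joins the carbon bearing the two chlorines to one end of the triple bond, and C8-C9 joins the carbonyl carbon to the other end. C5-C8 drops to a single bond, C2-C9 drops to a double bond, and each product holds a four-membered ring.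

What changes is one group, the one on C2. C2 is itself a reacting atom: it gains the bond C5-C2. So the change sits directly on an atom that gains a bond. That opens three questions. How high is the barrier in each member? Which new bond has come further at the transition state? What charge sits on C2 and on C9?

Take the barrier. The level is ωB97M-V/def2-TZVP//B3LYP-D3(BJ)/def2-SVP in the gas phase, the energies are given in electronic energy and a barrier is counted from the complex of the two partners, unless something else is named. For this one change on C2, going from the ethyl member to the difluoromethyl member raises the barrier in electronic energy above the complex of the two partners at ωB97M-V/def2-TZVP//B3LYP-D3(BJ)/def2-SVP in the gas phase by 9.0 kcal/mol, from 15.8 kcal/mol to 24.8 kcal/mol.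

Now look at each transition state. Bond orders are Wiberg bond orders in the IAO basis and charges are IAO charges, at B3LYP-D3(BJ)/def2-SVP. As for the place on the path, the transition state is early in both members. The group stands on C2. The bond to ask about next is C5-C2, and then C8-C9. Taking the ethyl case, at the transition state of the ethyl member, C5-C2 is less advanced than C8-C9. Turning to the other case, at the transition state of the difluoromethyl member, C8-C9 is further along than C5-C2. What about the share of change in each new bond, and the charges on the two ketene carbons? The two members are about the same in the share of its change in bond order that C5-C2 has made, the share of its change in bond order that C8-C9 has made, the charge on C5 and the charge on C8, all at the transition state.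

Where does the step end? For the two products, the reaction energy in electronic energy between the minima at the two ends of the path at ωB97M-V/def2-TZVP//B3LYP-D3(BJ)/def2-SVP in the gas phase for the difluoromethyl member, -51.8 kcal/mol, is higher than that for the ethyl member, -53.4 kcal/mol.

Next come the two carbons of the triple bond. On the carbon that bears the changed group, the charge on C2 at the transition state of the difluoromethyl member, 0.03 e, is more negative than that at the transition state of the ethyl member, 0.10 e. On the carbon that bears the methyl group, the charge on C9 at the transition state of the difluoromethyl member, 0.04 e, is more positive than that at the transition state of the ethyl member, 0.00 e.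

How does the charge on C9 go with the barrier in this pair?

In this pair the lower barrier in electronic energy above the complex of the two partners at ωB97M-V/def2-TZVP//B3LYP-D3(BJ)/def2-SVP in the gas phase goes with the less positive charge on C9 at the transition state.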